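Two paths leave the same starting structure, `FC(F)(F)c1cccc([CH2:3][C:8][Cl:2])c1`, and they part only in the shape of the product. The molecule is a benzene ring with a trifluoromethyl group and, meta to it, a two-carbon side chain. C3 is the methylene carbon joined to the ring. C8 is the end of the chain: it is bonded to C3 and to the chlorine, bears no hydrogen, and has two bonds in all.

With its reacting atoms labelled, the path to the Z-alkene is drawn as `FC(F)(F)c1cccc([CH2:3][C:8][Cl:2])c1>>FC(F)(F)c1cccc(/[CH:3]=[CH:8]\[Cl:2])c1`, and the path to the E-alkene as `FC(F)(F)c1cccc([CH2:3][C:8]Cl)c1>>FC(F)(F)c1cccc(/[CH:3]=[CH:8]/Cl)c1`. The drawings ask the same thing of both. H3 moves from C3 to C8. H3-C8 forms, H3-C3 breaks, and C3-C8 rises to a double bond. C3 keeps its other hydrogen and C8 keeps the chlorine, so each end of the new double bond carries one hydrogen. No bond of the ring or of the trifluoromethyl group is made or broken in the drawing.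

The list of drawn bonds gives no way to tell the two paths apart, and they go by their names instead. In the Z-alkene, `FC(F)(F)c1cccc(/C=C\Cl)c1`, the ring and the chlorine stand on the same side of the double bond. In the E-alkene, `FC(F)(F)c1cccc(/C=C/Cl)c1`, they stand on opposite sides.

Several questions are open. How far has the hydrogen moved at each transition state? How high does each transition state stand above the shared reactant? Where do the two transition states differ, and do the two products differ in energy?

The hydrogen transfer is described here through bond orders and charges. By bond order is meant the Wiberg bond order in the IAO basis, by charge the IAO charge, at B3LYP-D3(BJ)/def2-SVP. Following each path to its saddle point, the calculation locates both transition states along the way: the transition state is central in both paths. The bonds to H3 can then be set side by side, and the two paths are about the same in the share of its change in bond order that H3-C8 has made, the share of its change in bond order that H3-C3 has made and the charge on H3, all at the transition state. H3 arrives at C8, and the charge on that carbon is the next thing to read. One path has C8 with a charge of -0.26 e at the Z-alkene transition state. Its rival has C8 with a charge of -0.28 e at the E-alkene transition state.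

The energies come next, with the shared reactant as the common reference for both paths. What follows is electronic energy at ωB97M-V/def2-TZVP on geometries from B3LYP-D3(BJ)/def2-SVP in the gas phase wherever nothing else is named, with each barrier counted from the reactant at its lowest located minimum. Taking the two saddle points in turn, from the E-alkene path to the Z-alkene path the barrier in electronic energy above the reactant at its lowest located minimum at ωB97M-V/def2-TZVP//B3LYP-D3(BJ)/def2-SVP in the gas phase goes up by 2.7 kcal/mol, from 8.5 kcal/mol to 11.2 kcal/mol. On these barriers, the E-alkene path is favoured over the Z-alkene path, of the paths computed.

What sets the two transition states apart? The atom to look at is C3, from which H3 departs. In the calculation, the charge on C3 at the Z-alkene transition state, -0.16 e, is more negative than that at the E-alkene transition state, -0.12 e.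

Now the two products. Measured between the separate molecules, the reaction energy in electronic energy between the separate, relaxed molecules of the two sides at ωB97M-V/def2-TZVP//B3LYP-D3(BJ)/def2-SVP in the gas phase on the E-alkene path, -59.9 kcal/mol, and that on the Z-alkene path, -59.1 kcal/mol, are about the same.

A further pair of barriers comes from the geometry optimisations themselves, and the reader may set it beside the gap above: the barrier in electronic energy above the reactant at its lowest located minimum at B3LYP-D3(BJ)/def2-SVP in the gas phase on the E-alkene path, 8.9 kcal/mol, is lower than that on the Z-alkene path, 10.2 kcal/mol.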